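Two alkenes meet the same partner, `CC(C)/[CH:7]=[S+:9]/[O-:1]`, whose C7 carries an isopropyl group and a hydrogen, whose S9 bears the formal positive charge and whose O1 bears the formal negative charge. The ethyl member is drawn as `CC(C)/[CH:7]=[S+:9]/[O-:1].CC[C:6](C)=[CH2:4]>>CC[C@@:6]1(C)[C@H:7](C(C)C)[S:9][O:1][CH2:4]1`, and the methoxy member as `CC(C)/[CH:7]=[S+:9]/[O-:1].CO[C:6](C)=[CH2:4]>>CO[C@@:6]1(C)[C@H:7](C(C)C)[S:9][O:1][CH2:4]1`. Two bonds form in each, C7-C6 and O1-C4, and a ring of five atoms closes through C6, C7, S9, O1 and C4. C7-S9 drops to a single bond, and C6-C4 drops to a single bond.

C4 is a methylene end in both alkenes, and C6 carries a methyl group in both. The second group on C6 is the one change: ethyl in `[CH2:4]=[C:6](C)CC`, methoxy in `[CH2:4]=[C:6](C)OC`, bonded through its oxygen. That group therefore stands directly on an atom that gains a bond, while C4 lies next to that atom. The discussion here covers these two members alone. What does this single exchange do to the barrier? Do the distances at C6 and at C4 differ between the members? Where does each step end?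

For the energies, the level is ωB97M-V/def2-TZVP//B3LYP-D3(BJ)/def2-SVP in the gas phase, the energies are given in electronic energy and a barrier is counted from the separated molecules, unless something else is named. From the methoxy member to the ethyl member the barrier in electronic energy above the separated molecules at ωB97M-V/def2-TZVP//B3LYP-D3(BJ)/def2-SVP in the gas phase goes down by 5.9 kcal/mol, from 29.9 kcal/mol to 24.0 kcal/mol.

Now the two transition states. The varied group stands on C6. The bond to look at now is C7-C6, which forms at that very carbon. The ethyl member has a C7-C6 distance of 2.26 Å at the transition state of the ethyl member, and the methoxy member has a C7-C6 distance of 2.23 Å at the transition state of the methoxy member. Then comes the bond at the methylene end. O1-C4 at the transition state of the methoxy member, 2.04 Å, is shorter than that bond at the transition state of the ethyl member, 2.09 Å.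

For the progress of the bonds, the bond orders are of Wiberg's kind, in the IAO basis, at B3LYP-D3(BJ)/def2-SVP. How far has each new bond come in each member? C7-C6 and O1-C4 are about equally far along at the transition state of the ethyl member, and at the transition state of the methoxy member, O1-C4 and C7-C6 are about equally far along. Across the pair, the two members are about the same in the share of its change in bond order that C7-C6 has made and the share of its change in bond order that O1-C4 has made, all at the transition state.

The step ends at the closed ring of each member. The reaction energy in electronic energy between the separate, relaxed molecules of the two sides at ωB97M-V/def2-TZVP//B3LYP-D3(BJ)/def2-SVP in the gas phase for the ethyl member, -31.5 kcal/mol, is lower than that for the methoxy member, -26.6 kcal/mol.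

A last look goes to the barriers at the level of the geometries: the barrier in electronic energy above the separated molecules at B3LYP-D3(BJ)/def2-SVP in the gas phase for the ethyl member, 12.4 kcal/mol, is lower than that for the methoxy member, 17.2 kcal/mol.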